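Look first at what sits on the reacting atoms. In `CC(C)/[CH:4]=[S+:7]/[O-:3]` the carbon C4 carries an isopropyl group and one hydrogen, and it is double-bonded to S7, which in turn holds O3. The drawing puts a plus charge on S7 and a minus charge on O3. In `c1cncc([C:2]#[CH:8])c1` the triple bond runs between C2 and C8. C2 carries the pyridine ring, and C8 carries a hydrogen. So the alkyne has a ring-bearing end and a bare end, and its partner has a carbon end and an oxygen end. That gives two ways to put the molecules together.

One way joins C4 to the ring-bearing C2 and O3 to the bare C8: `CC(C)/[CH:4]=[S+:7]/[O-:3].c1cncc([C:2]#[CH:8])c1>>CC(C)[C@H:4]1[S:7][O:3][CH:8]=[C:2]1c1cccnc1`. This is the substituted carbon at carbon path, and it ends in `CC(C)[C@H:4]1[S:7][O:3][CH:8]=[C:2]1c1cccnc1`. The other way joins C4 to C8 and O3 to C2: `CC(C)/[CH:4]=[S+:7]/[O-:3].c1cncc([C:2]#[CH:8])c1>>CC(C)[C@H:4]1[S:7][O:3][C:2](c2cccnc2)=[CH:8]1`. This is the substituted carbon at oxygen path, and it ends in `CC(C)[C@@H:4]1[CH:8]=[C:2](c2cccnc2)[O:3][S:7]1`. Either way C4, S7, O3, C2 and C8 end up in a ring of five atoms. In both products C4-S7 drops to a single bond and C2-C8 drops to a double bond. The isopropyl group stays on C4 and the pyridine ring stays on C2. What changes is the neighbour: in one product C2 is joined to C4, and in the other it is joined to O3.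

The forecaster reasoned that C4 would be the nucleophilic end of its molecule and O3 the less reactive end. It reasoned that the pyridine ring would concentrate the lowest empty orbital of the alkyne on C8. The forecaster expected that C4 would pair with C8 and that O3 would be left to bond to C2. The forecaster argued that the isopropyl group and the pyridine ring would come into close contact if C4 bonded to C2. It reasoned that the pyridine ring would sit next to the small oxygen in the other arrangement. The forecaster expected that the substituted carbon at oxygen path would have the lower barrier.

What follows is electronic energy at ωB97M-V/def2-TZVP on geometries from B3LYP-D3(BJ)/def2-SVP in the gas phase wherever nothing else is named, with each barrier counted from the separated molecules. The blind forecast that the substituted carbon at oxygen path would have the lower barrier does not hold: the barrier in electronic energy above the separated molecules at ωB97M-V/def2-TZVP//B3LYP-D3(BJ)/def2-SVP in the gas phase on the substituted carbon at carbon path, 21.3 kcal/mol, and that on the substituted carbon at oxygen path, 20.7 kcal/mol, are about the same.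

The barrier in electronic energy above the separated molecules at ωB97M-V/def2-TZVP//B3LYP-D3(BJ)/def2-SVP in the gas phase of the substituted carbon at oxygen path and that of the substituted carbon at carbon path lie 0.6 kcal/mol apart, which counts as about the same. The substituted carbon at oxygen path and the substituted carbon at carbon path lie too close to name a winner.

What do the two transition states look like? In each of them the reacting atoms form a ring of five atoms, the same five as in the products. Bond orders are Wiberg bond orders in the IAO basis, at B3LYP-D3(BJ)/def2-SVP.

Take the substituted carbon at carbon path, where the new bonds are C4-C2 and O3-C8. There C4-C2 stands at 27% of its change in bond order at the transition state of the substituted carbon at carbon path, and O3-C8 stands at 35% of its change in bond order. On average the two forming bonds stand at 31% of their change in bond order. That same structure has a synchronicity of 0.86 at the transition state of the substituted carbon at carbon path.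

Now the substituted carbon at oxygen path, where the new bonds are C4-C8 and O3-C2. Here C4-C8 stands at 40% of its change in bond order at the transition state of the substituted carbon at oxygen path, and O3-C2 stands at 17% of its change in bond order. C4-C8 is further along than O3-C2 at the transition state of the substituted carbon at oxygen path. On average the two forming bonds stand at 29% of their change in bond order at the transition state of the substituted carbon at oxygen path. That structure has a synchronicity of 0.60 at the transition state of the substituted carbon at oxygen path.

Next, the two structures side by side. For the overall progress, the mean share of their change in bond order that the two forming bonds have made at the transition state of the substituted carbon at carbon path, 31%, and that at the transition state of the substituted carbon at oxygen path, 29%, are about the same. For the balance between the two new bonds, the synchronicity at the transition state of the substituted carbon at carbon path, 0.86, is larger than that at the transition state of the substituted carbon at oxygen path, 0.60. On position along the path, the transition state is early in both paths.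

Past the transition states lie the two ring products, and the reaction energy in electronic energy between the separate, relaxed molecules of the two sides at ωB97M-V/def2-TZVP//B3LYP-D3(BJ)/def2-SVP in the gas phase on the substituted carbon at oxygen path, -54.3 kcal/mol, is lower than that on the substituted carbon at carbon path, -52.5 kcal/mol. For the method behind the geometries, the barrier in electronic energy above the separated molecules at B3LYP-D3(BJ)/def2-SVP in the gas phase on the substituted carbon at carbon path, 9.7 kcal/mol, and that on the substituted carbon at oxygen path, 9.5 kcal/mol, are about the same.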